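What catches the forecaster's eye in `CC(=O)[CH:3]=[N+:5]=[N-:1].CN(C)C(=O)[C:9]#[CH:4]>>CC(=O)[C@H:3]1[N:5]=[N:1][CH:4]=[C:9]1C(=O)N(C)C` is a carbonyl group on each side: an acetyl group on C3 and a dimethylamide group on C9. The step drawn here, read from left to right, is a 1,3-dipolar cycloaddition of a diazo compound to an alkyne. Partner A is `CC(=O)[CH:3]=[N+:5]=[N-:1]`, which bears N1, C3 and N5, and partner B is `[CH:4]#[C:9]C(=O)N(C)C`, which bears C4 and C9.

Reading the drawing atom by atom, C3 carries one hydrogen and the acetyl group and is joined to N5, and N5 is joined to N1. C4 is the terminal alkyne carbon with its hydrogen, and C9 is the alkyne carbon that bears the dimethylamide group. C3-C9 and N1-C4 are the two new bonds, and they close a ring of five atoms: C3, N5, N1, C4 and C9. C3-N5 drops to a single bond. C9-C4 is drawn as a triple bond on the left and as a double bond on the right. In the product, C3 is a ring carbon and a stereocentre, still with its hydrogen and its acetyl group.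

The forecaster reasoned that the acetyl group would pull down the top occupied orbital of the diazo compound. It expected C3 to be a weaker nucleophile than the carbon of a plain diazo compound. The forecaster thought that the dimethylamide group would leave the alkyne electron-poor as well. It concluded that such a pairing would get little help from the orbital gap. The barrier should therefore be clearly above that of a plain diazo compound, and the forecaster expected lost entropy to count in it too. The forecaster judged that joining C3 to the amide-bearing C9 would be the awkward pairing and would add slightly to the barrier.

For the geometry, the forecaster expected C3 to remain the more nucleophilic end of the diazo unit. The C3-C9 contact should then be shorter than the N1-C4 contact at the transition state. With both partners electron-poor, the imbalance between the two contacts should stay moderate. Both new bonds should still be long compared with their final lengths, and the alkyne should be only mildly bent, which would mark the transition state as early.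

Now to the calculation, with energy as the opening question. For the energies, what follows is free energy (low modes after Grimme, 1 atm) at ωB97M-V/def2-TZVP on geometries from B3LYP-D3(BJ)/def2-SVP in the gas phase, with each barrier counted from the complex of the two partners, wherever nothing else is named. Electronic energy alone gives a 10.7 kcal/mol barrier at B3LYP-D3(BJ)/def2-SVP in the gas phase, in electronic energy, above the separated molecules. The climb that counts here comes out as a 25.3 kcal/mol barrier at ωB97M-V/def2-TZVP//B3LYP-D3(BJ)/def2-SVP in the gas phase, in free energy (low modes after Grimme, 1 atm), above the complex of the two partners. The blind forecast of 26.0 kcal/mol for the barrier in free energy (low modes after Grimme, 1 atm) above the complex of the two partners at ωB97M-V/def2-TZVP//B3LYP-D3(BJ)/def2-SVP in the gas phase came out 0.7 kcal/mol too high, which counts as a hit. The step as a whole carries a -35.4 kcal/mol reaction energy at ωB97M-V/def2-TZVP//B3LYP-D3(BJ)/def2-SVP in the gas phase, in free energy (low modes after Grimme, 1 atm), between the minima at the two ends of the path.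

Next come the two contacts at the saddle point. The optimised structure has C3-C9 at 2.27 Å at the transition state. The forecast of 2.30 Å for C3-C9 came out 0.03 Å too long, which counts as a hit. On the nitrogen side it has N1-C4 at 2.13 Å. The forecast of 2.45 Å for N1-C4 came out 0.32 Å too long. The guess that C3-C9 would be the shorter of the two contacts did not hold. For scale, the finished ring has C3-C9 at 1.49 Å at the product end of the path and N1-C4 at 1.42 Å.

Reaching that geometry costs each molecule something. The electronic distortion energy of partner A at B3LYP-D3(BJ)/def2-SVP in the gas phase, 22.5 kcal/mol, is larger than that of partner B, 10.3 kcal/mol. Against that cost stands an electronic interaction energy of -22.0 kcal/mol between the two distorted partners at the transition state at B3LYP-D3(BJ)/def2-SVP in the gas phase.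

What remains is how far the bonding has moved. The charges are IAO charges and the bond orders are of Wiberg's kind, in the IAO basis, at B3LYP-D3(BJ)/def2-SVP. The two forming bonds show a bond order of 0.30 for C3-C9 at the transition state and a bond order of 0.35 for N1-C4. The bonds already present in the partners show a bond order of 1.27 for C3-N5, a bond order of 2.46 for C9-C4 and a bond order of 2.26 for N5-N1. Along the path the bonds change in one stage, and along the path N1-C4 and C3-C9 change together. C3-C9 has covered 29% of the way to its product bond order at the transition state, and N1-C4 has covered 31% of the way to its product bond order. At the transition state, N1-C4 and C3-C9 are about equally far along. On average the two forming bonds stand at 30% of their change in bond order at the transition state. On the overall look of the saddle point, the blind forecast that the transition state would be early holds: this is an early transition state.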